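Which ring of atoms carries the bond changes in `C=[CH:2]C.C[C:5](N)(N)[CH:9]=O>>C[CH:5](N)N.C=[C:2](C)[CH:9]=O`?

In this step, as in every member of its class, a carbon-carbon bond forms, a carbon-hydrogen bond forms, a carbon-carbon bond breaks and a carbon-hydrogen bond breaks; the members are steps that start from two molecules, all from a public data set and recomputed here. For the class it counts which bonds change and which of them share an atom, nothing else in the molecules; no member has more than 10 non-hydrogen atoms.

At the saddle point the reacting atoms form a ring of four atoms, H2, C2, C9 and C5, with two atoms from each molecule.

What does the first molecule bring to that ring? It is propene, `C=[CH:2]C`. Its central carbon, C2, bears H2, a methyl group and a double bond to a methylene end.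

What does the second molecule bring? It is an aldehyde, `C[C:5](N)(N)[CH:9]=O`. C5 bears a methyl group, two amino groups and the aldehyde carbon C9. C5 has no hydrogen as drawn. C9 bears the aldehyde oxygen through a double bond and one hydrogen.

Which bonds change? C2-H2 breaks and C5-C9 breaks. C5-H2 forms and C9-C2 forms. Each bond that breaks lies within one molecule, and each bond that forms joins the two molecules.

What is new in the products? C5 now bears the former H2 where C9 stood, which gives the diamine `CC(N)N`. C2 now bears the aldehyde group where H2 stood, which gives the unsaturated aldehyde `C=C(C)C=O`.

The two barriers are taken from the separated molecules; one level serves throughout, B3LYP-D3(BJ)/def2-SVP, for geometries and harmonic frequencies too; free energies are for ideal gases at 1 atm each, 298.15 K; in this class two molecules meet at the saddle point. A free energy of activation holds more than the electronic barrier: the changes in zero-point energy and thermal enthalpy, and the entropy change times minus the temperature. For this step the calculation gives 68.5 kcal/mol in electronic energy and 79.5 kcal/mol in free energy: its correction is +11.0 kcal/mol. Two molecules become one unit at the saddle point, so free motion turns into vibration: the entropy term alone comes to +12.4 kcal/mol. 85 steps counted for the class: a median correction of +9.8 kcal/mol, four in five between +8.4 kcal/mol and +11.1 kcal/mol; this step's correction lies inside that range. With only the electronic barrier of a further step in hand: add 9.8 kcal/mol, keep 1.4 kcal/mol as margin; at least four of five counted steps lay inside. On this step the rule predicts 78.3 kcal/mol, the calculation finds 79.5 kcal/mol, 1.2 kcal/mol away, inside the margin.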